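`C/[N+:5]([CH2-:2])=[CH:1]\C.C[C:9]#[C:3]c1ccco1>>C[N:5]1[CH2:2][C:9](C)=[C:3](c2ccco2)[C@H:1]1C`

`C/[N+:5]([CH2-:2])=[CH:1]\C.CCC[C:3]#[C:9]C>>CCC[C:3]1=[C:9](C)[CH2:2][N:5](C)[C@H:1]1C`

One class holds both reactions shown: taken from left to right as drawn, either one is a 1,3-dipolar cycloaddition of an azomethine ylide to an alkyne.

The 2-furyl member and the propyl member have the same azomethine ylide on the left-hand side. In it, N5 bears a methyl group and a formal positive charge and is double-bonded to C1, which bears a methyl group of its own. N5 is also bonded to C2, a methylene end with a formal negative charge. The other molecule on the left is an alkyne, with a triple bond between C3 and C9 and a methyl group on C9. The right-hand side of each reaction is a single molecule, a five-membered ring of N5, C2, C9, C3 and C1. This ring has two bonds that the left-hand side lacks, C1-C3 and C2-C9. No link between two atoms is gone: C1-N5 drops to a single bond, C3-C9 is drawn double, and the formal charges on N5 and C2 are absent. The one changed group is the substituent on C3: a 2-furyl group in the 2-furyl member, a propyl group in the propyl member. On the left it stands on C3, an end of the triple bond. On the right it stands on C3 again, a ring atom of the double bond that also carries the new bond to C1.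

Both reaction energies are defined alike: the difference between the separate, relaxed molecules of the two sides, with the left-hand side subtracted; reaction energies are ranked with their signs, the more negative being the lower, and not ranked at 1.0 kcal/mol or less apart; only the level changes; the reaction energies stay electronic and in the gas phase; the structures of reactants and products were optimised once, at B3LYP-D3(BJ)/def2-SVP, and both levels use them.

At B3LYP-D3(BJ)/def2-SVP the 2-furyl member shows a reaction energy of -88.5 kcal/mol, the propyl member one of -86.3 kcal/mol; the two differ by 2.2 kcal/mol, with the 2-furyl member the lower.

The reaction energies at B3LYP-D3(BJ)/def2-TZVP are -81.1 kcal/mol (the 2-furyl member) and -79.4 kcal/mol (the propyl member); the difference comes to 1.7 kcal/mol, and the lower value belongs to the 2-furyl member.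

Subtracting the 2-furyl member's reaction energy from the propyl member's gives the energy of a formal exchange: the propyl member's reaction forwards, the 2-furyl member's backwards.

The shifts from B3LYP-D3(BJ)/def2-SVP to B3LYP-D3(BJ)/def2-TZVP are +7.4 kcal/mol (the 2-furyl member) and +6.9 kcal/mol (the propyl member): the difference goes from +2.2 kcal/mol to +1.7 kcal/mol, a change of 0.5 kcal/mol.

Within the class (876 counted pairs from 582 reactions), signs aside, the median is 7.4 kcal/mol for a reaction energy's shift and 0.4 kcal/mol for a difference's change, and 0.9 kcal/mol bounds the change in eight pairs out of ten; for the 763 pairs that can be ranked at B3LYP-D3(BJ)/def2-SVP, the ranking at B3LYP-D3(BJ)/def2-TZVP is the same in 738, reversed in none and too close to call in 25; this pair is one of the pairs counted for the class.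

For a pair of the class that was not counted, take the difference at B3LYP-D3(BJ)/def2-TZVP to be its value at B3LYP-D3(BJ)/def2-SVP: within 0.9 kcal/mol of that value eight times out of ten; of the 763 ranked pairs the ranking survives in 738; a difference changes by 0.4 kcal/mol in the median, a reaction energy on its own shifts by 7.4 kcal/mol: at least twice as much; what is measured is the change of level, not the error of either level.

This pair's own difference changes by 0.5 kcal/mol between the two settings, within the rule's 0.9 kcal/mol; the ranking is the same both times: the 2-furyl member lies lower at B3LYP-D3(BJ)/def2-SVP and at B3LYP-D3(BJ)/def2-TZVP.

How often such an estimate holds was counted on some computed cases of the class; for further cases it may hold less often.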